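`[CH2:1]=[O+:6][O-:8].COC(=O)[C:5](OC(C)=O)=[CH2:9]`

The one place that changes in this series is the group on C5 of the alkene, and four groups are tried there: acetoxy, acetamido, methylthio and fluoro. Take the acetoxy case as drawn: `[CH2:1]=[O+:6][O-:8].COC(=O)[C:5](OC(C)=O)=[CH2:9]>>COC(=O)[C@@:5]1(OC(C)=O)[CH2:1][O:6][O:8][CH2:9]1`. The dipole `[CH2:1]=[O+:6][O-:8]` is the same in all four members, and every alkene carries a methoxycarbonyl group on C5 beside the group that varies. Two bonds form in every member, C1-C5 and O8-C9. C1-O6 drops to a single bond, and C5-C9 drops to a single bond. The acetoxy product is `COC(=O)C1(OC(C)=O)COOC1`, a five-membered ring with its two oxygens joined to each other.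

The other three alkenes are `[CH2:9]=[C:5](NC(C)=O)C(=O)OC`, `[CH2:9]=[C:5](SC)C(=O)OC` and `[CH2:9]=[C:5](F)C(=O)OC`. The change is right at the reacting site: the varied group hangs directly on C5, the alkene carbon that takes the new bond to C1. The methylene end, C9, carries only hydrogens and takes the bond to O8. As drawn, the members sort by the atom joined to C5: oxygen for acetoxy, nitrogen for acetamido, sulfur for methylthio, fluorine for fluoro. They sort a second way too: acetoxy and acetamido each hold a second carbonyl group one atom out from C5, and methylthio and fluoro hold none.

So what does a swap at C5 do to the barrier, and what moves along with it? For the numbers, what follows is electronic energy at ωB97M-V/def2-TZVP on geometries from B3LYP-D3(BJ)/def2-SVP in the gas phase wherever nothing else is named, with each barrier counted from the separated molecules. Among acetoxy and acetamido, the barrier in electronic energy above the separated molecules at ωB97M-V/def2-TZVP//B3LYP-D3(BJ)/def2-SVP in the gas phase for the acetoxy member, -6.3 kcal/mol, is lower than that for the acetamido member, -3.4 kcal/mol. Turning to methylthio and fluoro, the barrier in electronic energy above the separated molecules at ωB97M-V/def2-TZVP//B3LYP-D3(BJ)/def2-SVP in the gas phase for the methylthio member, -4.2 kcal/mol, is lower than that for the fluoro member, -3.1 kcal/mol. The series spans a range of 3.2 kcal/mol between the lowest and the highest value of the barrier in electronic energy above the separated molecules at ωB97M-V/def2-TZVP//B3LYP-D3(BJ)/def2-SVP in the gas phase in the series.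

The reaction energy for closing the ring is the next thing to set beside those barriers. In rising order of the reaction energy in electronic energy between the separate, relaxed molecules of the two sides at ωB97M-V/def2-TZVP//B3LYP-D3(BJ)/def2-SVP in the gas phase: the acetoxy member, -70.8 kcal/mol; the fluoro member, -68.5 kcal/mol; the methylthio member, -67.3 kcal/mol; the acetamido member, -63.5 kcal/mol.

How far have the new bonds come at the top of the climb? By bond order is meant the Wiberg bond order in the IAO basis, at B3LYP-D3(BJ)/def2-SVP. The transition state is early in all four members. Two members make a useful pair to look at here, acetoxy and fluoro. C1-C5 has covered 16% of the way to its product bond order at the transition state of the acetoxy member, and O8-C9 has covered 25% of the way to its product bond order. For the other of the pair, C1-C5 has covered 19% of the way to its product bond order at the transition state of the fluoro member, and O8-C9 has covered 23% of the way to its product bond order. O8-C9 and C1-C5 are about equally far along at the transition state of the fluoro member.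

A chemist reads distances easily, so now the gaps across the two forming bonds, beginning with the carbon-carbon one. In rising order of the length of C1-C5 at the transition state: the methylthio member, 2.46 Å, and the fluoro member, 2.48 Å, about the same; the acetamido member, 2.53 Å, and the acetoxy member, 2.56 Å, about the same. The other forming bond runs from the methylene end to the oxygen of the dipole. In rising order of the length of O8-C9 at the transition state: the acetamido member, 2.14 Å, and the acetoxy member, 2.14 Å, about the same; the methylthio member, 2.20 Å; the fluoro member, 2.26 Å. Does the O8-C9 distance go along with the barrier here? Among the four members, in every pair that differs in both, except methylthio against acetamido, the lower barrier in electronic energy above the separated molecules at ωB97M-V/def2-TZVP//B3LYP-D3(BJ)/def2-SVP in the gas phase goes with the shorter O8-C9 distance at the transition state; in one further pair the barrier differs though that distance does not.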